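Start at the reactant end of the path, with the reaction as drawn: `CC[C:7]#[N+:8][CH2-:5].CCC[C:9](C)=[CH2:2]>>CCC[C@:9]1(C)[CH2:5][N:8]=[C:7](CC)[CH2:2]1`. As drawn, from left to right, this step is a 1,3-dipolar cycloaddition of a nitrile ylide to an alkene.

On the left stand two separate molecules. In the nitrile ylide `[CH2-:5][N+:8]#[C:7]CC`, C7 carries an ethyl group and a triple bond to N8, N8 carries the formal plus charge, and its other neighbour, the methylene carbon C5, carries the formal minus charge. The alkene `[CH2:2]=[C:9](C)CCC` has a double bond between the methylene carbon C2 and C9, and C9 also carries a methyl group and a propyl group.

Read the right side atom by atom. A five-membered ring with one nitrogen has closed. Going round it, the atoms are C9, C5, N8, C7, C2 and back to C9. The alkene gives C2 and C9 to the ring, and the nitrile ylide gives C7, N8 and C5. Each end of the chain C7, N8, C5 meets one end of the alkene: C7 meets C2, and C5 meets C9. The ethyl group stays on C7, the methyl and propyl groups stay on C9, and C9 is drawn as a stereocentre. The ring holds one carbon-nitrogen double bond. Two bonds form, C7-C2 and C5-C9, while C7-N8 drops from a triple to a double bond and C2-C9 drops to a single bond.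

Then the numbers. What follows is electronic energy at B3LYP-D3(BJ)/def2-SVP in the gas phase, with each barrier counted from the complex of the two partners, wherever nothing else is named. The bond orders are of Wiberg's kind, in the IAO basis. The pairs to watch are C7 with C2 and C5 with C9. In the calculation, 2% of the way along the stretch of the path in which the bonds change, the electronic energy at B3LYP-D3(BJ)/def2-SVP in the gas phase lies 6.5 kcal/mol above the complex of the two partners; C7-C2 measures 2.74 Å (bond order 0.06), C5-C9 measures 3.01 Å (0.05).

Where along that stretch does the transition state lie? The transition state comes at 40% of the stretch of the path in which the bonds change. How high is the climb to that point? The computed climb comes to a 10.9 kcal/mol barrier at B3LYP-D3(BJ)/def2-SVP in the gas phase, in electronic energy, above the complex of the two partners, and beside it stands a 12.9 kcal/mol barrier at ωB97M-V/def2-TZVP//B3LYP-D3(BJ)/def2-SVP in the gas phase, in electronic energy, above the complex of the two partners. The path has a single stage. How far have the two forming bonds got at the transition state? The two forming bonds have made 24% of their change in bond order at the transition state, on average: by that measure (under 40% early, over 60% late) it is early; where it lies on the way, in per cent of the stretch, is another measure.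

Past the transition state, the atoms to look at are again C7 and C2, C5 and C9. On the computed path, 74% of the way along the stretch of the path in which the bonds change, the electronic energy at B3LYP-D3(BJ)/def2-SVP in the gas phase lies 10.1 kcal/mol below the complex of the two partners; C7-C2 measures 2.04 Å (bond order 0.74), C5-C9 measures 2.01 Å (0.73). At 74% of that stretch the path is not yet at its end: the energy there lies 55.3 kcal/mol above the minimum at the product end of the path. The step has a reaction energy of -65.4 kcal/mol at B3LYP-D3(BJ)/def2-SVP in the gas phase, in electronic energy, between the minima at the two ends of the path. With the geometries unchanged, a better level, ωB97M-V/def2-TZVP, gives this step a reaction energy of -73.4 kcal/mol.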